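`C[C:7](C)([NH2:2])[C@:1](C)(N)[CH:8]=O`

I start with the atoms. C7 carries two methyl groups and the amino nitrogen N2. Its neighbour C1 carries a methyl group, a second amino group and the formyl carbon C8. C8 holds its oxygen and one hydrogen. Now the reaction as drawn: `C[C:7](C)([NH2:2])[C@:1](C)(N)[CH:8]=O>>C[C:7](C)=[C:1](C)N.O=[CH:8][NH2:2]`.

I go through it bond by bond. N2-C8 is the new bond. C1-C8 breaks. C7-N2 breaks. C1-C7 rises to a double bond. I count two bonds that break and one that forms, in the same step. N2 and the formyl carbon leave as one small molecule. C7 keeps its two methyl groups. C1 keeps its methyl group and its amino group. I now place the saddle point on this path: there the reacting atoms N2, C8, C1 and C7 form a ring of four atoms.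

Now the levels. The saddle point and the minima on both sides were optimised at B3LYP-D3(BJ)/def2-SVP. I call that the geometry's own level. M06-2X/def2-TZVP and ωB97M-V/def2-TZVP are single points on those geometries.

I write down what is open. What does going to each of the other levels do to the barrier? How high is the barrier at each level? What does the reaction energy come to at each?

I need a convention in place for all of this. Barriers are counted from the minimum at the reactant end of the path; unless something else is named they are given in electronic energy, in the gas phase, at B3LYP-D3(BJ)/def2-SVP.

I take the shifts one level at a time. In electronic energy in the gas phase, the change from B3LYP-D3(BJ)/def2-SVP to M06-2X/def2-TZVP//B3LYP-D3(BJ)/def2-SVP raises the barrier, counted from the minimum at the reactant end of the path, by 5.9 kcal/mol. Now the second single-point level. In electronic energy in the gas phase, the change from B3LYP-D3(BJ)/def2-SVP to ωB97M-V/def2-TZVP//B3LYP-D3(BJ)/def2-SVP raises the barrier, counted from the minimum at the reactant end of the path, by 5.1 kcal/mol.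

With both shifts written down, I turn to the barriers themselves. Keeping the structures of the saddle point and of the minima on both sides as B3LYP-D3(BJ)/def2-SVP gave them, the barrier in electronic energy above the minimum at the reactant end of the path in the gas phase is 48.5 kcal/mol at B3LYP-D3(BJ)/def2-SVP, 54.4 kcal/mol at M06-2X/def2-TZVP and 53.6 kcal/mol at ωB97M-V/def2-TZVP.

That leaves the two ends of the path, and I go through the levels in the same order, starting at the geometry's own. The step has a reaction energy in electronic energy between the minima at the two ends of the path at B3LYP-D3(BJ)/def2-SVP in the gas phase that comes to -6.6 kcal/mol. Next I write down a reaction energy in electronic energy between the minima at the two ends of the path at M06-2X/def2-TZVP//B3LYP-D3(BJ)/def2-SVP in the gas phase that comes to -3.0 kcal/mol. I finish with a reaction energy in electronic energy between the minima at the two ends of the path at ωB97M-V/def2-TZVP//B3LYP-D3(BJ)/def2-SVP in the gas phase that comes to -1.5 kcal/mol.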